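How close can somebody come to this transition state from the drawn structures alone?

Let us begin with what the forecaster could see, and what it could not. It could see the two structures, the bonds that change, the level of theory, the medium and the question. It could see no number of the calculation, neither an energy nor a length.

Read the drawing with it, then, and keep the labels in front of you. Partner A is `CO[C:8](C)=[C:1]=O`, which bears C1 and C8, and partner B is `[O:5]=[CH:9]C1CC1`, which bears O5 and C9. C1 is the central carbon of the ketene and C8 is its other end, which carries a methoxy group and a methyl group. C9 is the aldehyde carbon, which carries the cyclopropyl ring, and O5 is its oxygen. C8-C9 forms and C1-O5 forms. C8-C1 drops to a single bond, and C9-O5 drops to a single bond. The product is a lactone with a four-membered ring. All of that comes straight from the drawing, and nothing in it needs a computer.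

From here the forecaster worked toward a barrier. The forecaster reasoned that the methoxy and methyl groups would push electron density into the ketene. The forecaster thought that an aldehyde with no acid beside it would make an imperfect match for such a ketene. It expected a barrier in the range of thermal four-centre cycloadditions.

The geometry came next. The forecaster expected C1-O5 to be partway formed at the saddle point and still beyond a normal carbon-oxygen single bond. It expected C8-C9 to be considerably longer. The forecaster pictured one new bond partly made and the other mostly unmade. It concluded that the transition state would be central overall.

Now to the calculation, one question at a time, with each number held against the expectation that speaks to it. The path runs in one stage, through a saddle point with a single imaginary frequency of 341i cm-1.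

Take the height of the climb. Unless something else is named, an energy here is an electronic energy at M06-2X/def2-TZVP on geometries from B3LYP-D3(BJ)/def2-SVP in the gas phase, and a barrier is counted from the separated molecules. It helps to start with what distortion costs and what interaction returns: the 24.0 kcal/mol of electronic energy to distort partner A, the 7.9 kcal/mol of electronic energy to distort partner B and the electronic interaction energy of -14.5 kcal/mol between them add up to the barrier of 17.4 kcal/mol in electronic energy above the separated molecules at B3LYP-D3(BJ)/def2-SVP in the gas phase. Between the two partners, the electronic distortion energy of partner B at B3LYP-D3(BJ)/def2-SVP in the gas phase, 7.9 kcal/mol, is smaller than that of partner A, 24.0 kcal/mol. The barrier that answers our question is a 21.6 kcal/mol barrier in electronic energy above the separated molecules at M06-2X/def2-TZVP//B3LYP-D3(BJ)/def2-SVP in the gas phase. The blind forecast of 30.0 kcal/mol for the barrier in electronic energy above the separated molecules at M06-2X/def2-TZVP//B3LYP-D3(BJ)/def2-SVP in the gas phase came out 8.4 kcal/mol too high. Over the whole step, the balance is a reaction energy of -38.7 kcal/mol in electronic energy between the separate, relaxed molecules of the two sides at M06-2X/def2-TZVP//B3LYP-D3(BJ)/def2-SVP in the gas phase.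

Next come the two new bonds. The optimised structure has C8-C9 at 2.46 Å at the transition state; the forecast of 2.30 Å for C8-C9 came out 0.16 Å too short. Beside it stands C1-O5 at 1.65 Å, and the forecast of 1.85 Å for C1-O5 came out 0.20 Å too long. For scale, set beside these C8-C9 at 1.55 Å at the product end of the path and C1-O5 at 1.36 Å. Of the stretching of the two forming bonds in the imaginary mode, C1-O5 makes up 76%.

The orbitals are worth a look as well, with the HOMO of partner A at -5.9 eV at B3LYP-D3(BJ)/def2-SVP and the HOMO of partner B at -7.0 eV at B3LYP-D3(BJ)/def2-SVP. On the question of which pairing lies closer, the gap from the HOMO of partner A to the LUMO of partner B at B3LYP-D3(BJ)/def2-SVP, 5.2 eV, is smaller than the gap from the HOMO of partner B to the LUMO of partner A at B3LYP-D3(BJ)/def2-SVP, 5.6 eV.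

Lengths give you positions, and now we want progress and the movement of charge. For both of those, note that the bond orders are of Wiberg's kind, in the IAO basis and the charges are IAO charges, at B3LYP-D3(BJ)/def2-SVP. Between the partners, partner B has given up 0.09 e of charge at the transition state, and partner A has taken up 0.09 e of charge at the transition state.

Now look at the bonds themselves. The saddle point has C8-C9 with a bond order of 0.24 at the transition state and C1-O5 with a bond order of 0.54. The two double bonds of the partners show C8-C1 with a bond order of 1.33 and C9-O5 with a bond order of 1.28. C8-C9 has covered 26% of the way to its product bond order, and C1-O5 has covered 51% of the way to its product bond order. At the transition state, C8-C9 is less advanced than C1-O5, and the same structure has a synchronicity of 0.68 at the transition state. The two forming bonds have made 38% of their change in bond order on average at the transition state. On the look of the transition state as a whole, the blind forecast that the transition state would be central does not hold: this is an early transition state.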